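`c1ccc([C:5]([CH:2]=[CH2:3])=[CH2:6])cc1.C=C[CH:7]=[O:9]`

A phenyl ring sits on C5, an inner carbon of the diene next to the methylene end C6, and a vinyl group sits on the aldehyde carbon C7 of its partner: `c1ccc([C:5]([CH:2]=[CH2:3])=[CH2:6])cc1.C=C[CH:7]=[O:9]>>C=C[C@@H:7]1[CH2:6][C:5](c2ccccc2)=[CH:2][CH2:3][O:9]1`. The diene is `C=CC(=C)c1ccccc1`, a butadiene with one phenyl ring on an inner carbon. The heterodienophile is `C=C[CH:7]=[O:9]`, acrolein, and its reacting part is the carbon-oxygen double bond C7-O9. The step drawn here, read from left to right, is a hetero-Diels-Alder reaction of a diene with a heterodienophile.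

At the far end of the diene, C3 is a second methylene end, and its neighbour C2 carries one hydrogen. O9 is the aldehyde oxygen, bonded to C7 alone, and C7 carries one hydrogen beside its vinyl group. The product is `C=C[C@@H:7]1[CH2:6][C:5](c2ccccc2)=[CH:2][CH2:3][O:9]1`, a six-membered ring of five carbons and one oxygen. Two bonds form: C6-C7 joins one methylene end of the diene to the aldehyde carbon, and C3-O9 joins the other methylene end to the oxygen. C7-O9 drops to a single bond, C6-C5 and C2-C3 each drop to a single bond, and C5-C2 rises to a double bond. C7 ends up bearing the vinyl group, one hydrogen, C6 and O9, and it is a stereocentre, drawn as one mirror form.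

A reaction energy is the difference between the separate, relaxed molecules of the two sides; the comparison is of electronic energies in the gas phase; the geometries come from B3LYP-D3(BJ)/def2-SVP and stay the same at both levels. For this step the calculation gives a reaction energy of -19.6 kcal/mol at B3LYP/def2-SVP and of -24.7 kcal/mol at B3LYP-D3(BJ)/def2-SVP: a shift of -5.1 kcal/mol. For this class (648 counted steps), the same change of level shifts the reaction energy by -6.7 kcal/mol in the median, by -8.3 kcal/mol to -5.1 kcal/mol in eight of ten; this step is among those counted and lies at the upper end of that span. For a further step of this class, the class's rule gives that step's reaction energy at B3LYP-D3(BJ)/def2-SVP as the one at B3LYP/def2-SVP less 6.7 kcal/mol, give or take 1.6 kcal/mol (how far that span reaches from its median); the margin is on the shift between the two levels alone, not on how accurate either level is. On this step: -19.6 kcal/mol less 6.7 kcal/mol gives -26.3 kcal/mol, where B3LYP-D3(BJ)/def2-SVP gives -24.7 kcal/mol, a gap of 1.6 kcal/mol, inside the margin.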